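Start with what the drawings show. The diene `Br/[CH:4]=[CH:1]/[CH:9]=[CH2:7]` carries a bromine on its end carbon C4, and its other end, C7, is a plain methylene end. The aldehyde `FC(F)[CH:8]=[O:5]` has a difluoromethyl group on the carbonyl carbon C8, and C8 is joined to O5.

Two ends of the diene can meet two ends of the carbonyl in two ways, and each pairing comes in an endo and an exo form. On the endo meta path, `Br/[CH:4]=[CH:1]/[CH:9]=[CH2:7].FC(F)[CH:8]=[O:5]>>FC(F)[C@@H:8]1[CH2:7][CH:9]=[CH:1][C@H:4](Br)[O:5]1`, C7-C8 forms and C4-O5 forms. Its product `FC(F)[C@@H]1CC=C[C@H](Br)O1` has the bromine and the ring oxygen on the same carbon. The exo ortho path, `Br/[CH:4]=[CH:1]/[CH:9]=[CH2:7].FC(F)[CH:8]=[O:5]>>FC(F)[C@H:8]1[C@H:4](Br)[CH:1]=[CH:9][CH2:7][O:5]1`, pairs the atoms the other way: C4-C8 forms and C7-O5 forms. Its product `FC(F)[C@@H:8]1[O:5][CH2:7][CH:9]=[CH:1][C@H:4]1Br` has the bromine and the difluoromethyl group on neighbouring ring carbons. The endo ortho path makes that same pair of bonds and gives `FC(F)[C@H:8]1[O:5][CH2:7][CH:9]=[CH:1][C@H:4]1Br`. The exo meta path makes the pair of the endo meta path and gives `FC(F)[C@@H:8]1[CH2:7][CH:9]=[CH:1][C@@H:4](Br)[O:5]1`. On the meta paths as drawn, C8-O5 drops to a single bond, C7-C9 drops to a single bond, C1-C4 drops to a single bond, and C9-C1 rises to a double bond. At each transition state the reacting atoms form a ring of six atoms.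

From the structures alone, the forecaster reasoned that the bromine would enrich the far terminus C7. It reasoned that C7 should then reach for the strongly electrophilic carbon C8 and leave O5 to close onto C4. The forecaster argued that bromine and oxygen on one carbon would give the meta paths a second advantage. The forecaster expected that the ortho paths would lie clearly above the meta paths because the bromine and the difluoromethyl group would come into contact. Within the meta pair, endo should lie below exo because the difluoromethyl group over the diene would be modestly stabilised. Within the ortho pair, exo should lie below endo because the endo form would push the difluoromethyl group next to the bromine.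

Energies are given in electronic energy at ωB97M-V/def2-TZVP//B3LYP-D3(BJ)/def2-SVP in the gas phase and a barrier is counted from the separated molecules, unless something else is named. On the order of the four paths, the blind forecast that the barriers would rise in the order the endo meta path, the exo meta path, the exo ortho path and the endo ortho path holds as far as the calculation tells them apart: in rising order of the barrier in electronic energy above the separated molecules at ωB97M-V/def2-TZVP//B3LYP-D3(BJ)/def2-SVP in the gas phase: the endo meta path, 18.4 kcal/mol, and the exo meta path, 19.3 kcal/mol, about the same; the endo ortho path, 22.6 kcal/mol, and the exo ortho path, 22.8 kcal/mol, about the same.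

How far have the new bonds come at each saddle point? By bond order is meant the Wiberg bond order in the IAO basis, at B3LYP-D3(BJ)/def2-SVP. C7-C8 has made 50% of its change in bond order at the transition state of the endo meta path, and C4-O5 has made 23% of its change in bond order. The exo ortho path has its own pair to look at. C4-C8 has made 41% of its change in bond order at the transition state of the exo ortho path, and C7-O5 has made 37% of its change in bond order. The endo ortho path has that same pair. C4-C8 has made 46% of its change in bond order at the transition state of the endo ortho path, and C7-O5 has made 35% of its change in bond order. That leaves the exo form of the meta pairing. C7-C8 has made 48% of its change in bond order at the transition state of the exo meta path, and C4-O5 has made 27% of its change in bond order.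

Now the paths side by side. For the two meta paths, the barrier in electronic energy above the separated molecules at ωB97M-V/def2-TZVP//B3LYP-D3(BJ)/def2-SVP in the gas phase of the exo meta path and that of the endo meta path lie 0.9 kcal/mol apart, which counts as about the same. The endo meta path and the exo meta path lie too close to name a winner. Across the two pairings, in the endo form, the barrier in electronic energy above the separated molecules at ωB97M-V/def2-TZVP//B3LYP-D3(BJ)/def2-SVP in the gas phase of the endo ortho path lies 4.2 kcal/mol above that of the endo meta path. Setting the endo meta path beside the exo ortho path, the barrier in electronic energy above the separated molecules at ωB97M-V/def2-TZVP//B3LYP-D3(BJ)/def2-SVP in the gas phase of the endo meta path lies 4.4 kcal/mol below that of the exo ortho path.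

What sets the saddle points apart? One measure is how evenly the two new bonds are made. In rising order of the synchronicity at the transition state: the endo meta path, 0.64; the exo meta path, 0.72; the endo ortho path, 0.87; the exo ortho path, 0.94. Bond by bond, C7-C8 is further along than C4-O5 at the transition state of the endo meta path, and at the transition state of the exo meta path, C4-O5 is less advanced than C7-C8.

A second measure takes the two new bonds as a pair and places each saddle point on its path. On average the two forming bonds stand at 37% of their change in bond order at the transition state of the endo meta path, and the transition state of the endo meta path is early. On average the two forming bonds stand at 39% of their change in bond order at the transition state of the exo ortho path, and the transition state of the exo ortho path is early. On average the two forming bonds stand at 40% of their change in bond order at the transition state of the endo ortho path, and the transition state of the endo ortho path is central. On average the two forming bonds stand at 37% of their change in bond order at the transition state of the exo meta path, and the transition state of the exo meta path is early.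

That leaves the products. All four are isomers, each a six-membered ring holding one oxygen and one carbon-carbon double bond. In rising order of the reaction energy in electronic energy between the separate, relaxed molecules of the two sides at ωB97M-V/def2-TZVP//B3LYP-D3(BJ)/def2-SVP in the gas phase: the exo meta path, -39.2 kcal/mol; the endo meta path, -35.5 kcal/mol; the endo ortho path, -34.2 kcal/mol; the exo ortho path, -32.2 kcal/mol.

Does the reaction energy go along with the barrier here?

Among the four paths, in every pair that differs in both, the lower barrier in electronic energy above the separated molecules at ωB97M-V/def2-TZVP//B3LYP-D3(BJ)/def2-SVP in the gas phase goes with the lower reaction energy between the separate, relaxed molecules of the two sides.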